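What does this molecule turn into, and which of its bonds take part?

Let us read it off the drawing: `C/[N:9]=[C:7](\C)[O:4][c:1]1ccccc1C1CC1>>C[N:9]([C:7](C)=[O:4])[c:1]1ccccc1C1CC1`. As drawn, from left to right, this step is a Chapman rearrangement.

On the left stands an aryl imidate. Its benzene ring carries O4 at C1, and the ring carbon next to C1 bears a cyclopropyl group. O4 links C1 to C7. C7 bears a methyl group and is double-bonded to N9, and N9 bears a methyl group of its own. The reacting atoms thus make up a chain, with C1 at one end and N9 at the other.

On the right stands a tertiary amide, in which the nitrogen N9 is bonded directly to the benzene ring. The new bond on this side is C1-N9, which joins the two ends of the chain. C1-O4 breaks, so O4 is gone from the ring. Between the remaining atoms of the chain, the drawing shows a swap of bond types: O4-C7 rises to a double bond, giving the carbonyl group of the amide, and C7-N9 drops to a single bond. Both molecules are neutral as drawn, and they hold the same atoms, so the two are isomers.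

The two reaction energies told here are taken between the reactant and the product, each at its lowest located minimum, as the product side's energy less the reactant side's; in this class one molecule becomes another; the level is B3LYP-D3(BJ)/def2-SVP in the gas phase, for geometries and harmonic frequencies too; free energies are for ideal gases at 298.15 K, each species at 1 atm. This step has an electronic reaction energy of -21.4 kcal/mol; in free energy it stands at -20.2 kcal/mol: a correction of +1.2 kcal/mol. The number of molecules stays the same, so translation and nearly all rotation carry over: the entropy term alone comes to +0.6 kcal/mol; zero-point energy and thermal enthalpy make up the other +0.6 kcal/mol of the correction. Across all classes, over 14,077 computed steps in which one molecule becomes another (none larger than 26 non-hydrogen atoms), the middle one of the corrections is 0.0 kcal/mol; four in five stay between -1.7 kcal/mol and +2.8 kcal/mol; where no class is known, nothing is added to the electronic reaction energy; keep a margin of 2.8 kcal/mol. In this class by itself 151 steps are counted: a median correction of +1.0 kcal/mol, with four in five from +0.4 kcal/mol to +1.9 kcal/mol; the step told here stands inside that range. On a further step of the class the estimate of the reaction energy in free energy is its electronic reaction energy plus 1.0 kcal/mol, give or take 0.9 kcal/mol, that range's farthest reach from its median; a margin here is on the correction alone, not on the reaction energy's own accuracy. On this step the coarser rule adds nothing: -21.4 kcal/mol against -20.2 kcal/mol computed, 1.2 kcal/mol apart, inside the coarser rule's margin of 2.8 kcal/mol. The class's rule, worked likewise: -21.4 kcal/mol plus 1.0 kcal/mol gives -20.4 kcal/mol, 0.2 kcal/mol from the computed -20.2 kcal/mol, inside the class's margin of 0.9 kcal/mol; the nearer estimate is the class's.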